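`C/[CH:3]=[CH:5]/[N-:7][N+:9]#[C:1]C(F)(F)F`

The nitrile carbon C1 carries a trifluoromethyl group and is triply bonded to N9, the formally positive nitrogen. N9 is joined to N7, the formally negative nitrogen, and N7 bears the vinyl unit. C5 stands directly on N7 and carries one hydrogen, while C3, at the other end of the carbon-carbon double bond, carries one hydrogen and a methyl group. The atoms C1, N9, N7, C5 and C3 thus make up an open chain, and its two ends are the trifluoromethyl-bearing carbon and the methyl-bearing carbon. The step as drawn is `C/[CH:3]=[CH:5]/[N-:7][N+:9]#[C:1]C(F)(F)F>>C[C@H:3]1[CH:5]=[N:7][N:9]=[C:1]1C(F)(F)F`.

As drawn, from left to right, this step is a 1,5-electrocyclisation of an N-vinyl nitrile imine.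

In the drawing, C1-C3 forms, and this new bond closes a five-membered ring of C1, C3, C5, N7 and N9. N7-C5 rises to a double bond, C5-C3 drops to a single bond and C1-N9 drops from a triple to a double bond. The trifluoromethyl group stays on C1 and the methyl group stays on C3, which ends with four single bonds. The formal charges of the open chain are gone in the ring.

How high is the saddle point between these two minima, and how much energy lies between reactant and product? How far does each number differ from one level to another on the same structures? One set of geometries serves throughout: the saddle point and the minima on both sides were optimised at B3LYP-D3(BJ)/def2-SVP, and each other level is a single point on them. Here the level is B3LYP-D3(BJ)/def2-SVP in the gas phase, energies are told in electronic energy and a barrier is measured from the reactant at its lowest located minimum, save where something else is named.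

The geometry's own level yields a 17.5 kcal/mol barrier in electronic energy above the reactant at its lowest located minimum at B3LYP-D3(BJ)/def2-SVP in the gas phase. What do the other levels give, taken one name after another and, within a name, one basis set after another? The series opens with an 18.9 kcal/mol barrier in electronic energy above the reactant at its lowest located minimum at B3LYP/def2-SVP//B3LYP-D3(BJ)/def2-SVP in the gas phase. Next stands a 16.3 kcal/mol barrier in electronic energy above the reactant at its lowest located minimum at B3LYP/6-31G(d)//B3LYP-D3(BJ)/def2-SVP in the gas phase. The following entry is a 16.1 kcal/mol barrier in electronic energy above the reactant at its lowest located minimum at M06-2X/6-31G(d)//B3LYP-D3(BJ)/def2-SVP in the gas phase. Then comes a 16.3 kcal/mol barrier in electronic energy above the reactant at its lowest located minimum at M06-2X/6-311+G(d,p)//B3LYP-D3(BJ)/def2-SVP in the gas phase. The series closes with a 16.8 kcal/mol barrier in electronic energy above the reactant at its lowest located minimum at ωB97X-D/def2-TZVP//B3LYP-D3(BJ)/def2-SVP in the gas phase.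

Now the two ends of the path, in the same order. The geometry's own level yields a reaction energy of -38.9 kcal/mol in electronic energy between the reactant and the product, each at its lowest located minimum at B3LYP-D3(BJ)/def2-SVP in the gas phase. The series opens with a reaction energy of -36.8 kcal/mol in electronic energy between the reactant and the product, each at its lowest located minimum at B3LYP/def2-SVP//B3LYP-D3(BJ)/def2-SVP in the gas phase. Next stands a reaction energy of -41.2 kcal/mol in electronic energy between the reactant and the product, each at its lowest located minimum at B3LYP/6-31G(d)//B3LYP-D3(BJ)/def2-SVP in the gas phase. The following entry is a reaction energy of -50.4 kcal/mol in electronic energy between the reactant and the product, each at its lowest located minimum at M06-2X/6-31G(d)//B3LYP-D3(BJ)/def2-SVP in the gas phase. Then comes a reaction energy of -48.9 kcal/mol in electronic energy between the reactant and the product, each at its lowest located minimum at M06-2X/6-311+G(d,p)//B3LYP-D3(BJ)/def2-SVP in the gas phase. The series closes with a reaction energy of -47.1 kcal/mol in electronic energy between the reactant and the product, each at its lowest located minimum at ωB97X-D/def2-TZVP//B3LYP-D3(BJ)/def2-SVP in the gas phase.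

How large is each difference in the barrier, counted against the geometry's own level? The dispersion term comes as an entry of its own: at B3LYP-D3(BJ)/def2-SVP, in electronic energy, the D3(BJ) dispersion term lowers the barrier, counted from the reactant at its lowest located minimum, by 1.4 kcal/mol. Among the single points, from B3LYP-D3(BJ)/def2-SVP to B3LYP/6-31G(d)//B3LYP-D3(BJ)/def2-SVP the barrier, counted from the reactant at its lowest located minimum, falls by 1.2 kcal/mol; both barriers are in electronic energy in the gas phase. For the next level in the series, from B3LYP-D3(BJ)/def2-SVP to M06-2X/6-31G(d)//B3LYP-D3(BJ)/def2-SVP the barrier, counted from the reactant at its lowest located minimum, falls by 1.4 kcal/mol; both barriers are in electronic energy in the gas phase. In the same way, from B3LYP-D3(BJ)/def2-SVP to M06-2X/6-311+G(d,p)//B3LYP-D3(BJ)/def2-SVP the barrier, counted from the reactant at its lowest located minimum, falls by 1.2 kcal/mol; both barriers are in electronic energy in the gas phase. Lastly, from B3LYP-D3(BJ)/def2-SVP to ωB97X-D/def2-TZVP//B3LYP-D3(BJ)/def2-SVP the barrier, counted from the reactant at its lowest located minimum, moves by 0.7 kcal/mol: the two values count as about the same; both barriers are in electronic energy in the gas phase.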